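`O=[S:3]1(=O)[CH2:7][CH:2]=[CH:8][C:6](c2ccc(Cl)cc2)=[CH:5][CH2:10]1>>O=[S:3]=O.Clc1ccc(/[C:6](=[CH:8]/[CH:2]=[CH2:7])[CH:5]=[CH2:10])cc1`

`O=[S:3]1(=O)[CH2:7][CH:2]=[CH:8][C:6](Oc2ccccc2)=[CH:5][CH2:10]1>>O=[S:3]=O.c1ccc(O/[C:6](=[CH:8]/[CH:2]=[CH2:7])[CH:5]=[CH2:10])cc1`

The pair shown is made of two reactions of a single class: from left to right as drawn, a cheletropic loss of sulfur dioxide from a 2,7-dihydrothiepine 1,1-dioxide to a hexa-1,3,5-triene whose middle double bond is cis along the chain each time.

Both the 4-chlorophenyl member and the phenoxy member are built on one frame: a seven-membered ring of S3, C7, C2, C8, C6, C5 and C10, in which S3 bears two oxygen atoms and is bonded to the methylene carbons C7 and C10. The left-hand side of each member holds this ring alone, with its double bonds at C2-C8 and C6-C5. The right-hand side of each member holds two molecules: sulfur dioxide, made up of S3 and its two oxygen atoms, and an open chain of six carbons in the sequence C7, C2, C8, C6, C5, C10. Two bonds break: C7-S3 breaks and C10-S3 breaks, and the ring is gone. In the chain, C7-C2 rises to a double bond, C8-C6 rises to a double bond and C5-C10 rises to a double bond, while C2-C8 drops to a single bond and C6-C5 drops to a single bond. One group distinguishes the two members, and it stands on C6 on both sides. The 4-chlorophenyl member carries a 4-chlorophenyl group there, attached through a ring carbon; the phenoxy member carries a phenoxy group, attached through its oxygen atom. C6 is itself an atom whose bonds change, with C8-C6 and C6-C5 meeting there. On the left-hand side, S3 lies three bonds from C6, by way of C5 and C10.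

For both members the reaction energy is taken between the separate, relaxed molecules of the two sides, right-hand side less left-hand side; which member has the lower, that is the more negative, reaction energy is said only for differences above 1.0 kcal/mol; gas phase and electronic energy are common to the four reaction energies; the same structures, those optimised at B3LYP-D3(BJ)/def2-SVP, are used at both levels. At B3LYP-D3(BJ)/def2-SVP, 13.7 kcal/mol is computed as the reaction energy of the 4-chlorophenyl member, 11.9 kcal/mol as that of the phenoxy member; the difference comes to 1.8 kcal/mol, and the lower value belongs to the phenoxy member. The 4-chlorophenyl member has a reaction energy of 21.5 kcal/mol at ωB97M-V/def2-TZVP, the phenoxy member one of 20.0 kcal/mol: a difference of 1.5 kcal/mol, and the phenoxy member lies lower. The phenoxy member's reaction energy less the 4-chlorophenyl member's equals the energy of an exchange on paper, in which the phenoxy member's reaction runs forwards and the 4-chlorophenyl member's backwards. The step from B3LYP-D3(BJ)/def2-SVP to ωB97M-V/def2-TZVP changes the reaction energy of the 4-chlorophenyl member by +7.8 kcal/mol and that of the phenoxy member by +8.1 kcal/mol; that takes the difference from -1.8 kcal/mol to -1.5 kcal/mol: a change of 0.3 kcal/mol. For 128 pairs from 92 reactions of the class, signs aside, the median is 7.9 kcal/mol for a reaction energy's shift and 0.5 kcal/mol for a difference's change, and 1.0 kcal/mol bounds the change in eight pairs out of ten; a lower member is named at B3LYP-D3(BJ)/def2-SVP in 82 pairs; at ωB97M-V/def2-TZVP that member stays lower in 66, gives way in none, and the call is too close in 16; that count includes this pair. For a pair of the class that was not counted, the difference at B3LYP-D3(BJ)/def2-SVP serves as the estimate at ωB97M-V/def2-TZVP, to within 1.0 kcal/mol eight times out of ten; the lower member stays the lower in 66 of 82 pairs that can be ranked; single reaction energies are shifted at least twice as much, 7.9 kcal/mol against 0.5 kcal/mol in the median; the accuracy of either level is not what these counts test. Held against that rule, this pair's difference changes by 0.3 kcal/mol, within the rule's 1.0 kcal/mol; and the phenoxy member keeps the lower reaction energy from B3LYP-D3(BJ)/def2-SVP to ωB97M-V/def2-TZVP.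

How often such an estimate holds was counted on some computed cases of the class; for further cases it may hold less often.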